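Problem. Take the rearrangement `C[C:4]1=[C:5](O)N=[C:3](N)[NH:9]C1>>C[C:4]1([C:5]2(O)N=[C:3]2N)C[NH:9]1`. The level is B3LYP-D3/TZVP in the gas phase and the energies are given in electronic energy, unless something else is named; a barrier is counted from the reactant as the data set optimised it on its own. Bond orders and charges are ours, at B3LYP-D3(BJ)/def2-SVP on the geometries of the RGD1 data set; the energies are that set's own, at B3LYP-D3/TZVP; the set assigned the saddle point to this reaction with a trained classifier, and it reports no path followed from it at a DFT level. How high is the barrier, and which of the two new bonds, C5-C3 or N9-C4, has come further at the transition state?

I read the reactant. It is a six-membered ring. C4 carries a methyl group and is drawn with a double bond to C5. C5 carries a hydroxyl group and is bonded to a ring nitrogen. That nitrogen is drawn with a double bond to C3. C3 carries an amino group and is bonded to N9. N9 is bonded to a methylene carbon, and that carbon is bonded to C4.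

Now the product. I see two three-membered rings joined by C5-C4. One ring holds C5, the unlabelled nitrogen and C3. The other holds C4, the methylene carbon and N9. So the bookkeeping is clear. C5-C3 forms. N9-C4 forms. N9-C3 breaks. C5-C4 drops to a single bond.

What kind of transition state does this ask for? The reacting atoms are C3, C5, C4 and N9, and they form a ring of four atoms. Two neighbouring pairs trade partners inside that ring.

What do the distances say at the saddle point? The calculation gives 1.57 Å for C5-C3 and 2.14 Å for N9-C4 and 2.25 Å for N9-C3 at the transition state.

How far has each bond changed? I need a yardstick: charges are IAO charges and bond orders are Wiberg bond orders in the IAO basis, at B3LYP-D3(BJ)/def2-SVP on the data set's geometries. With it, C5-C3 has made 70% of its change in bond order at the transition state, and N9-C4 has made 35% of its change in bond order. For the breaking bond, N9-C3 has made 77% of its change in bond order. The bond between the two rings is found as C5-C4 with a bond order of 1.25.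

That brings me to the question on the two new bonds: at the transition state, N9-C4 is less advanced than C5-C3. How evenly do the changes run? The calculation gives a synchronicity of 0.79 at the transition state.

Where does the saddle point stand between the two sides? On this the result is that the saddle point is late.

Now the energies. What does it cost to trade one six-membered ring for two three-membered rings? The calculation gives a 60.4 kcal/mol reaction energy in electronic energy at B3LYP-D3/TZVP in the gas phase (between the molecules of the two sides, each as the data set optimised it on its own). How high is the climb itself? The calculation gives a barrier of 113.6 kcal/mol in electronic energy at B3LYP-D3/TZVP in the gas phase (above the reactant as the data set optimised it on its own). And the way back? For that the calculation gives a reverse barrier of 53.3 kcal/mol in electronic energy at B3LYP-D3/TZVP in the gas phase (above the product as the data set optimised it on its own).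

In short: a barrier of 113.6 kcal/mol in electronic energy at B3LYP-D3/TZVP in the gas phase (above the reactant as the data set optimised it on its own); C5-C3 further along than N9-C4 at the transition state.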